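`[BH3-:1][NH3+:3].C[C:5](CC(F)(F)F)=[O:4]>>[BH2:1][NH2:3].C[C@H:5](CC(F)(F)F)[OH:4]`

`[BH3-:1][NH3+:3].C[C:5](CC1OCCO1)=[O:4]>>[BH2:1][NH2:3].C[C@@H:5](CC1OCCO1)[OH:4]`

Taken from left to right as drawn, each of the two reactions is a transfer of two hydrogens from an amine borane to a carbonyl group.

The trifluoromethyl member and the 1,3-dioxolan-2-yl member have the same amine borane on the left-hand side, with B1 bonded to N3, and the same neutral boron-nitrogen molecule on the right-hand side, with two hydrogens on B1 and two on N3. The other molecule on the left-hand side is a ketone in each member: C5 is double-bonded to O4 and carries a methyl group and a methylene carbon. On the right-hand side that molecule is a secondary alcohol. The right-hand side has two bonds that the left-hand side lacks, H1-C5 and H3-O4. Two bonds are gone, B1-H1 and H3-N3. C5-O4 drops to a single bond. The one group that is changed stands on the methylene carbon: a trifluoromethyl group in the trifluoromethyl member, and in the 1,3-dioxolan-2-yl member a five-membered ring with two oxygens, joined through the ring carbon between them. This group sits neither on C5 nor next to it, on either side: the methylene carbon stands between the group and C5. B1 and N3 belong to the other molecule.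

The same structures, those optimised at B3LYP-D3(BJ)/def2-SVP, are used at both levels; what is compared throughout is the electronic reaction energy in the gas phase; lower means more negative or less positive, and a lower member is named only where the two differ by more than 1.0 kcal/mol; right-hand side less left-hand side, taken between the separate, relaxed molecules of the two sides: that is either member's reaction energy.

The trifluoromethyl member has a reaction energy of -21.5 kcal/mol at B3LYP-D3(BJ)/def2-SVP, the 1,3-dioxolan-2-yl member one of -21.0 kcal/mol: too close to call, the difference being 0.5 kcal/mol.

At ωB97M-V/def2-TZVP the reaction energy of the trifluoromethyl member is -23.1 kcal/mol and that of the 1,3-dioxolan-2-yl member -21.4 kcal/mol; the two differ by 1.7 kcal/mol, with the trifluoromethyl member the lower.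

Subtracting the trifluoromethyl member's reaction energy from the 1,3-dioxolan-2-yl member's gives the energy of a formal exchange: the 1,3-dioxolan-2-yl member's reaction forwards, the trifluoromethyl member's backwards.

The trifluoromethyl member's reaction energy shifts by -1.6 kcal/mol between B3LYP-D3(BJ)/def2-SVP and ωB97M-V/def2-TZVP; the 1,3-dioxolan-2-yl member's shifts by -0.4 kcal/mol; the difference between the two changes by 1.2 kcal/mol, from +0.5 kcal/mol to +1.7 kcal/mol.

Within the class (271 counted pairs from 249 reactions), 0.5 kcal/mol is the median size of a difference's change, 1.7 kcal/mol that of a reaction energy's shift; in eight pairs out of ten the change is 1.3 kcal/mol or less; a lower member can be named at B3LYP-D3(BJ)/def2-SVP in 198 pairs: at ωB97M-V/def2-TZVP the same member is lower in 183, the other in none, and the call is too close in 15; the pairs counted for the class include this pair.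

For a pair of the class that was not counted, the difference at ωB97M-V/def2-TZVP can be put equal to the one at B3LYP-D3(BJ)/def2-SVP, a rule that is off by 1.3 kcal/mol or less eight times out of ten; the lower member stays the lower in 183 of 198 pairs that can be ranked; one reaction energy alone shifts by 1.7 kcal/mol in the median, at least double the 0.5 kcal/mol of a difference; the 1.3 kcal/mol reflects how the differences scatter, not how accurate either level is.

In this pair the difference changes by 1.2 kcal/mol, within the rule's 1.3 kcal/mol; and a ranking is possible at ωB97M-V/def2-TZVP (the trifluoromethyl member lower) but not at B3LYP-D3(BJ)/def2-SVP.

How often such an estimate holds was counted on some computed cases of the class; for further cases it may hold less often.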